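Good morning, everyone; look at the groups on and next to the reacting atoms in this drawing: `C[N+:2](=[CH2:5])[N-:6]C(=O)C(F)(F)F.Brc1ccc([C:8]#[CH:7])cc1>>C[N:2]1[CH2:5][CH:7]=[C:8](c2ccc(Br)cc2)[N:6]1C(=O)C(F)(F)F`. The step drawn here, read from left to right, is a 1,3-dipolar cycloaddition of an azomethine imine to an alkyne.

What sits at the reacting atoms on the left? The molecule with the formal charges is the azomethine imine. Its N2 bears a formal plus charge and a methyl group, and it is double-bonded to C5, a methylene end with two hydrogens. N2 is also singly bonded to N6, which bears a formal minus charge and a trifluoroacetyl group, attached through its carbonyl carbon. And the second molecule? It is the alkyne, with a triple bond between C7 and C8. C7 is the terminal carbon and carries one hydrogen. C8 carries a benzene ring, and that ring has a bromine on the position opposite the alkyne.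

What stands on the right? You see one molecule with no formal charges, built around a five-membered ring that holds two nitrogens side by side.

Which bonds are new? Two bonds form. C5-C7 joins the methylene end to the terminal carbon of the alkyne, and N6-C8 joins the acylated nitrogen to the carbon with the bromophenyl group. What is gone? No bond breaks outright. C5-N2 drops to a single bond. C7-C8 is a triple bond on the left and a double bond on the right.

The comparison is of electronic energies in the gas phase; the geometries come from B3LYP-D3(BJ)/def2-SVP and stay the same at both levels; each reaction energy is taken between the separate, relaxed molecules of the two sides. For this step the calculation gives a reaction energy of -54.5 kcal/mol at M06-2X/def2-TZVP and of -58.4 kcal/mol at ωB97M-V/def2-TZVP: a shift of -3.9 kcal/mol. For this class (448 counted steps), the same change of level shifts the reaction energy by -3.5 kcal/mol in the median, by -4.1 kcal/mol to -2.6 kcal/mol in eight of ten; this step is among those counted and lies inside that span. With a further step of this class in hand, its reaction energy at M06-2X/def2-TZVP less 3.5 kcal/mol stands for the one at ωB97M-V/def2-TZVP; 0.9 kcal/mol is the margin, as far as that span reaches from the median; the margin is on the shift between the two levels alone, not on how accurate either level is. Worked on this step, -54.5 kcal/mol less 3.5 kcal/mol makes -58.0 kcal/mol, where ωB97M-V/def2-TZVP gives -58.4 kcal/mol; the two values lie 0.4 kcal/mol apart, inside the margin; taken over unchanged, the value at M06-2X/def2-TZVP would lie 3.9 kcal/mol from the one at ωB97M-V/def2-TZVP.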